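Every bond of this molecule survives the step, and the start and the end share one drawing: `C(O)[CH2:7][C@@H:4]1[CH2:1][N:3]([CH2:5][CH2:2][N:8]1[CH:6]1CCN(CC1)C(C)C)[CH2:9]c1cnc(o1)-c1c(Cl)cccc1`. The source of the energies and geometries is OrbMol v2 (a neural network potential). The moving part is the ring C2-C5-N3-C1-C4-N8, which holds nitrogens at N3 and N8 and methylenes at C1, C2 and C5. The motion is a piperazine ring passing out of its chair. N3 carries C9, a methylene leading to an oxazole that bears a chlorophenyl group. C4, a stereocentre whose sense the drawing fixes, carries C7, the first carbon of a hydroxyethyl chain. N8 carries C6, a ring carbon of a piperidine with an isopropyl group on its own nitrogen. The oxazole, the chlorophenyl ring and the piperidine lie outside the moving part and ride on it. How do these groups stand on the ring at the start? In the chair, C9 on N3 is equatorial, C7 on C4 is axial and C6 on N8 is equatorial. Is this chair the lower of the pair? Whether this chair is the lower of the two was not computed. What shape does the ring reach, and what happens to its pucker and to the nitrogen N8 along the way? A chair lies at the start and a twist-boat at the end. The total pucker of the ring moves from 0.59 Å through 0.59 Å at the saddle to 0.69 Å. The angle sum at N8 moves from about 340° through 336° at the saddle to about 340°. The step ends before the inverted chair, which was not calculated. What does this passage cost? Gas-phase electronic energy is meant, counted from the starting form, unless said otherwise. Passage from the chair to the saddle point takes an 8.6 kcal/mol barrier in electronic energy. One starting conformer underlies the barrier. The step ends 3.1 kcal/mol above its start in electronic energy. The twist-boat faces 5.5 kcal/mol in electronic energy for the reverse step. The forward passage carries 10.1 kcal/mol as the free energy of activation at 298 K (low modes after Grimme). In free energy at 298 K, the end minus the start is 4.9 kcal/mol. The potential approximates ωB97M-V with def2-TZVPD.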